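How high is the climb in this single step, and where does the energy finish? The reaction as drawn is `C1(CC1)(Cc1ccc(C)c(N(C(=O)[C@@H]([C@@H](C)C(F)(F)F)c2ccc(cc2)Cl)C[CH:5]=[CH2:9])[c:8]1)C(O)=O>>O=C([C@H](c1ccc(cc1)Cl)[C@@H](C)C(F)(F)F)N1C[CH:5][CH2:9][c:8]2c(CC3(CC3)C(O)=O)ccc(c21)C`.

Read the left side first. C8 is a carbon of the benzene ring that carries an open valence and bears no hydrogen. One of its ring neighbours holds the nitrogen. The other holds a methylene group joined to a cyclopropane ring, and that ring also carries a carboxylic acid group. The nitrogen has an allyl group, in which C5 is double-bonded to the terminal carbon C9. The nitrogen also has an acyl group, which carries a chlorophenyl group and a trifluoromethyl group on its chain.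

On the right side, C9 and C8 are bonded and the open valence sits on C5. So C9-C8 forms and C9-C5 becomes single, and no bond breaks as drawn. As drawn, the step is a six-membered ring closure by an aryl radical on an allyl group.

How close do C9 and C8 come at the saddle point? And how much of the double bond between C9 and C5 is left there? The calculation shows C9-C5 measuring 1.32 Å at the start of the path. The optimised saddle point shows C9-C8 of length 2.31 Å at the transition state and C9-C5 at 1.35 Å in the transition state. The new ring shows C9-C8 of length 1.52 Å at the path's end and C9-C5 at 1.49 Å in the path's last minimum.

Now for the height. For the energies, the measure is gas-phase electronic energy, from the minimum on the reactant side. Structures and energies were produced by a neural network potential named OrbMol v2. The climb comes out as a barrier of 6.2 kcal/mol. And where does the step finish? The calculation puts it at a reaction energy of -37.4 kcal/mol, between the path's two minima. A single initial conformer stands behind the barrier. The potential approximates ωB97M-V/def2-TZVPD.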